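The hydrogen member: `O=[S@@:9]1[CH2:4][CH:7]=[CH:5][CH2:8][O:2]1>>O=[S:9]=[O:2].[CH2:4]=[CH:7][CH:5]=[CH2:8]`. The methyl member: `C[C:7]1=[CH:5][CH2:8][O:2][S@:9](=O)[CH2:4]1>>C[C:7]([CH:5]=[CH2:8])=[CH2:4].O=[S:9]=[O:2]`. The two reactions drawn here belong to one class: read from left to right, each is a retro-hetero-Diels-Alder loss of sulfur dioxide from a sultine to a diene.

Both the hydrogen member and the methyl member start from the same six-membered ring, which runs S9, C4, C7, C5, C8, O2 and back to S9. S9 also bears an oxygen outside the ring, C7-C5 is the ring's one carbon-carbon double bond, and C4 and C8 are methylene carbons, C4 bonded to S9 and C8 to O2. In each reaction two bonds break, C4-S9 and C8-O2, and no bond forms between atoms that were apart. C4-C7 and C5-C8 each rise to a double bond, C7-C5 drops to a single bond, and O2-S9 gains double-bond character. The one change between the members is the group on C7: a hydrogen in the hydrogen member, a methyl group in the methyl member. C7 stands in neither breaking bond; it is bonded directly to C4, an end of C4-S9. The products are sulfur dioxide, built from S9, O2 and the other oxygen, and a diene: butadiene from the hydrogen member, isoprene from the methyl member.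

All barriers here come from one level, B3LYP-D3(BJ)/def2-SVP, in the gas phase; for either member a barrier is the height above the reactant at its lowest located minimum; both kinds of energy are computed on one set of geometries, optimised at B3LYP-D3(BJ)/def2-SVP, with the harmonic frequencies from there; two barriers that lie 1.0 kcal/mol or less apart count as too close to call; 298.15 K and 1 atm, ideal gas, are the conditions of the free energies. The hydrogen member comes to a barrier of 21.5 kcal/mol in electronic energy, the methyl member to one of 19.4 kcal/mol: the methyl member has the lower barrier, by 2.1 kcal/mol. For the hydrogen member the barrier in free energy is 19.5 kcal/mol, for the methyl member it is 17.6 kcal/mol, a gap of 1.9 kcal/mol with the methyl member as the lower. The barriers move by -2.0 kcal/mol for the hydrogen member and by -1.8 kcal/mol for the methyl member between electronic energy and free energy; with its sign, as the methyl member's barrier less the hydrogen member's, the gap reads -2.1 kcal/mol and then -1.9 kcal/mol: a move of 0.2 kcal/mol. With 289 pairs of 249 reactions of this class counted, a gap moves by 0.3 kcal/mol in the median where a barrier moves by 1.9 kcal/mol (sizes alone), and by 0.6 kcal/mol or less in eight pairs of ten; 148 of the pairs have a gap that is called in electronic energy: in free energy the order is kept in 138 of these, turned round in none and too close to call in 10; the count takes in this pair too. When a further pair of the class is taken up, the gap in electronic energy carries over to free energy as it is, within 0.6 kcal/mol in eight cases of ten; the barriers themselves move at least twice as far: 1.9 kcal/mol in the median against 0.3 kcal/mol; these numbers are on the change of the kind of energy alone, not on how true the harmonic treatment is. For this pair the gap's move is 0.2 kcal/mol: within the 0.6 kcal/mol that covers eight cases of ten; the methyl member has the lower barrier in electronic energy and in free energy alike: the order holds.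

How often such an estimate holds was counted on some computed cases of the class; for further cases it may hold less often.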